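At the reactant end of the path I have two separate molecules, with nothing joined yet. One is the nitrile oxide `[O-:9][N+:3]#[C:2]c1ccccc1Cl`: a benzene ring with chlorine on the carbon next to the point of attachment, then C2, triple-bonded to N3, which carries a formal plus charge and is bonded to O9, which carries a formal minus charge. The other is the alkene `C/[CH:7]=[CH:6]/C=O`, with a methyl group on C7 and an aldehyde group on C6, and C7-C6 is its double bond. The step as drawn is `Clc1ccccc1[C:2]#[N+:3][O-:9].C/[CH:7]=[CH:6]/C=O>>C[C@@H:7]1[C:2](c2ccccc2Cl)=[N:3][O:9][C@H:6]1C=O`.

The step drawn here, read from left to right, is a 1,3-dipolar cycloaddition of a nitrile oxide to an alkene.

Reading across the arrow, C2-C7 forms and O9-C6 forms, so two bonds form and a ring of five atoms closes, running C2, N3, O9, C6, C7. C2 keeps the benzene ring, C7 keeps its methyl group and C6 keeps its aldehyde group. C7-C6 drops to a single bond. C2-N3 is drawn triple on the left and double on the right. O9-N3 is drawn single on both sides.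

That is what the drawing gives me, and for the rest I need the calculation. From here on, the level is B3LYP-D3(BJ)/def2-SVP in the gas phase, the energies are given in electronic energy and a barrier is counted from the complex of the two partners, unless something else is named. For the bonds, the bond orders are of Wiberg's kind, in the IAO basis.

The atoms to watch are C2 with C7, and O9 with C6. 1% into the stretch of the path in which the bonds change, the electronic energy at B3LYP-D3(BJ)/def2-SVP in the gas phase stands at 9.4 kcal/mol above the complex of the two partners; C2-C7 is 2.50 Å long (bond order 0.07), O9-C6 is 2.60 Å long (0.04).

Where on this path does the transition state lie? The transition state lies at 33% of the stretch of the path in which the bonds change. How high is it? The calculation gives a 16.2 kcal/mol barrier at B3LYP-D3(BJ)/def2-SVP in the gas phase, in electronic energy, above the complex of the two partners. Beside it stands an 18.1 kcal/mol barrier at ωB97M-V/def2-TZVP//B3LYP-D3(BJ)/def2-SVP in the gas phase, in electronic energy, above the complex of the two partners.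

Is this transition state early or late? Early or late is judged here by the bond orders: on average the two forming bonds have come 30% of their way at the transition state (early under 40%, late over 60%), which makes it early; the place on the way, in per cent of the stretch, is a second measure. The optimised structure at the transition state has the carbonyl group on C6 s-cis, its oxygen on the same side of its bond to C6 as the double bond C7-C6.

Which of C2-C7 and O9-C6 has come further at the transition state? C2-C7 is further along than O9-C6 at the transition state. Do the two bonds change together, or one after the other? Along the path O9-C6 lags behind C2-C7. At what point has each of them made half of its change? C2-C7 has made half of its change by 40% of the stretch of the path in which the bonds change, and O9-C6 has made half of its change by 60% of that stretch. The path has a single stage.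

Now back to C2-C7 and O9-C6. 74% into the stretch of the path in which the bonds change, the electronic energy at B3LYP-D3(BJ)/def2-SVP in the gas phase stands at 2.6 kcal/mol below the complex of the two partners; C2-C7 is 1.60 Å long (bond order 0.88), O9-C6 is 1.96 Å long (0.60). From the point at 74% of that stretch the energy has 22.2 kcal/mol yet to fall to the minimum at the product end of the path. The step has a -24.8 kcal/mol reaction energy at B3LYP-D3(BJ)/def2-SVP in the gas phase, in electronic energy, between the minima at the two ends of the path. With the geometries unchanged, a better level, ωB97M-V/def2-TZVP, gives this step a reaction energy of -36.8 kcal/mol.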